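`O=[C:8]=[CH:4]C(F)(F)F.CC(C)(C)OC[CH:7]=[O:1]>>CC(C)(C)OC[C@@H:7]1[C@@H:4](C(F)(F)F)[C:8](=O)[O:1]1` and `O=[C:8]=[CH:4]C(F)(F)F.COC(=O)OC[CH:7]=[O:1]>>COC(=O)OC[C@@H:7]1[C@@H:4](C(F)(F)F)[C:8](=O)[O:1]1`.

Taken from left to right as drawn, each of the two reactions is a [2+2] cycloaddition of a ketene with a carbonyl compound to a beta-lactone.

A single group is exchanged between the two structures: the tert-butoxy member carries a tert-butoxy group where the methoxycarbonyloxy member carries a methoxycarbonyloxy group. On the left-hand side of each reaction stand two molecules. One is the same ketene in both members, with a trifluoromethyl group on C4, which is double-bonded to C8. The other is an aldehyde, with C7 double-bonded to O1 and a methylene carbon on C7; that methylene carbon bears the exchanged group through the group's oxygen. On the right-hand side of each reaction stands one molecule, a beta-lactone. Its ring has four atoms, three carbons and one oxygen. Read around the ring, C7 is bonded to C4, C4 to C8, C8 to O1 and O1 to C7. Two bonds form, the same two in both members: C4-C7 and C8-O1. C4-C8 drops to a single bond and C7-O1 drops to a single bond, so no pair of atoms bonded on the left-hand side comes apart on the right-hand side. The exchanged group stands on none of the atoms whose bonds change, and on no atom next to one through a direct bond of its own to C4, C8 or O1: on each side the methylene carbon lies between it and C7, beside the aldehyde carbon on the left-hand side and beside the ring carbon on the right-hand side.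

Structures are not part of the comparison: reactants and products are those optimised at B3LYP-D3(BJ)/def2-SVP for both levels; one definition serves both members: right-hand side less left-hand side, taken between the separate, relaxed molecules of the two sides; the four reaction energies are electronic energies, computed for the gas phase; reaction energies are ranked with their signs, the more negative being the lower, and not ranked at 1.0 kcal/mol or less apart.

The tert-butoxy member has a reaction energy of -34.3 kcal/mol at M06-2X/def2-TZVP, the methoxycarbonyloxy member one of -31.9 kcal/mol: the tert-butoxy member is lower in reaction energy by 2.4 kcal/mol.

The tert-butoxy member's reaction energy at ωB97M-V/def2-TZVP amounts to -36.1 kcal/mol, the methoxycarbonyloxy member's to -33.4 kcal/mol; the tert-butoxy member's reaction energy is the lower of the two, by 2.7 kcal/mol.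

The methoxycarbonyloxy member's reaction energy less the tert-butoxy member's equals the energy of an exchange on paper, in which the methoxycarbonyloxy member's reaction runs forwards and the tert-butoxy member's backwards.

The shifts from M06-2X/def2-TZVP to ωB97M-V/def2-TZVP are -1.8 kcal/mol (the tert-butoxy member) and -1.5 kcal/mol (the methoxycarbonyloxy member): the difference goes from +2.4 kcal/mol to +2.7 kcal/mol, a change of 0.3 kcal/mol.

In this class, where 461 pairs of 357 reactions are counted, signs aside, the median is 1.6 kcal/mol for a reaction energy's shift and 0.3 kcal/mol for a difference's change, and 0.5 kcal/mol bounds the change in eight pairs out of ten; for the 388 pairs that can be ranked at M06-2X/def2-TZVP, the ranking at ωB97M-V/def2-TZVP is the same in 384, reversed in none and too close to call in 4; this pair was itself counted for the class.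

If a pair is a new one of this class, the difference at M06-2X/def2-TZVP serves as the estimate at ωB97M-V/def2-TZVP, to within 0.5 kcal/mol eight times out of ten; of the 388 ranked pairs the ranking survives in 384; a difference changes by 0.3 kcal/mol in the median, a reaction energy on its own shifts by 1.6 kcal/mol: at least twice as much; the 0.5 kcal/mol reflects how the differences scatter, not how accurate either level is.

Held against that rule, this pair's difference changes by 0.3 kcal/mol, within the rule's 0.5 kcal/mol; at M06-2X/def2-TZVP as at ωB97M-V/def2-TZVP, the lower reaction energy belongs to the tert-butoxy member.

How often such an estimate holds was counted on some computed cases of the class; for further cases it may hold less often.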